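Take the step as drawn, `CO[C:5]1=[N:7][C@@H:2](Cl)[CH2:6]1>>CO[C:5](/[N:7]=[CH:2]/Cl)=[CH2:6]`, and ask what sits on its atoms. The reactant holds a four-membered ring. C2 carries a chlorine and a hydrogen, C5 carries a methoxy group, C6 is a methylene, and N7 carries nothing beyond its two ring bonds. What must change can be read off the drawing: C6-C2 breaks, C6-C5 rises to a double bond, N7-C2 rises to a double bond, and C5-N7 drops to a single bond. The step drawn here, read from left to right, is a four-electron ring opening of a 1-azetine.

A sceptic wants to know what is meant when somebody quotes one number for this step. How high is the saddle point, in which kind of energy, and above which zero? Does the number stay put from one kind of energy to the next? Before any answer, the convention has to be fixed: energies are given in electronic energy at ωB97M-V/def2-TZVP//B3LYP-D3(BJ)/def2-SVP in the gas phase, unless something else is named, and a barrier is counted from the reactant at its lowest located minimum. The calculation finds for the saddle point a barrier of 36.4 kcal/mol in electronic energy above the reactant at its lowest located minimum at ωB97M-V/def2-TZVP//B3LYP-D3(BJ)/def2-SVP in the gas phase.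

A bare electronic energy is one kind among several, and each of the others has to be asked for in turn. The zero-point correction brings a barrier of 34.5 kcal/mol in electronic energy with zero-point energy above the reactant at its lowest located minimum at ωB97M-V/def2-TZVP//B3LYP-D3(BJ)/def2-SVP in the gas phase. Enthalpy comes next, with a barrier of 34.5 kcal/mol in enthalpy above the reactant at its lowest located minimum at ωB97M-V/def2-TZVP//B3LYP-D3(BJ)/def2-SVP in the gas phase.

The free energy of activation is the difference in free energy between the transition state and the reactant, the quantity that a rate expression takes. The harmonic treatment yields a barrier of 34.5 kcal/mol in free energy (harmonic, 1 atm) above the reactant at its lowest located minimum at ωB97M-V/def2-TZVP//B3LYP-D3(BJ)/def2-SVP in the gas phase. What do the low modes do to it? Treated after Grimme, they give a barrier of 34.4 kcal/mol in free energy (low modes after Grimme, 1 atm) above the reactant at its lowest located minimum at ωB97M-V/def2-TZVP//B3LYP-D3(BJ)/def2-SVP in the gas phase.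

The standard state remains to be asked about. The other reference gives a barrier of 34.5 kcal/mol in free energy (harmonic, 1 M) above the reactant at its lowest located minimum at ωB97M-V/def2-TZVP//B3LYP-D3(BJ)/def2-SVP in the gas phase and a barrier of 34.4 kcal/mol in free energy (low modes after Grimme, 1 M) above the reactant at its lowest located minimum at ωB97M-V/def2-TZVP//B3LYP-D3(BJ)/def2-SVP in the gas phase. As a shift, going from electronic energy to free energy (low modes after Grimme, 1 M) at B3LYP-D3(BJ)/def2-SVP in the gas phase lowers the barrier, counted from the reactant at its lowest located minimum, by 2.0 kcal/mol.

From where is the count made? All the values so far stand on the reactant at its lowest located minimum. The path has a zero of its own, with a barrier of 36.4 kcal/mol in electronic energy above the minimum at the reactant end of the path at ωB97M-V/def2-TZVP//B3LYP-D3(BJ)/def2-SVP in the gas phase.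

Where does the step lead? The step comes with a reaction energy in electronic energy between the minima at the two ends of the path at B3LYP-D3(BJ)/def2-SVP in the gas phase that comes to 2.6 kcal/mol. It also comes with a reaction energy in electronic energy between the minima at the two ends of the path at ωB97M-V/def2-TZVP//B3LYP-D3(BJ)/def2-SVP in the gas phase that comes to 8.5 kcal/mol.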